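`N#CC[C:7]#[N+:8][S-:2].C[C:5](C)=[N:4]C(F)(F)F`

C7-N4 and S2-C5 are the two bonds that have to be made in `N#CC[C:7]#[N+:8][S-:2].C[C:5](C)=[N:4]C(F)(F)F>>C[C:5]1(C)[S:2][N:8]=[C:7](CC#N)[N:4]1C(F)(F)F`. No bond has to be broken outright.

The step drawn here, read from left to right, is a 1,3-dipolar cycloaddition of a nitrile sulfide to an imine.

What does each reacting molecule bring? In the nitrile sulfide, S2 bears a formal negative charge and is bonded to N8, which bears a formal positive charge and is triply bonded to C7. C7 carries a methylene group, and that methylene group carries a cyano group. The imine has a double bond between C5 and N4. C5 carries two methyl groups, and N4 carries a trifluoromethyl group.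

What stands on the product side? It is one molecule with no formal charges, built on a five-membered ring that runs from C5 through S2, N8, C7 and N4 and back to C5.

What becomes of the multiple bonds? N4-C5 drops to a single bond. C7-N8 is drawn triple on the reactant side and double on the product side.

What surrounds the two atoms of the imine bond in the product? C5 has four single bonds, and N4 has three, one of them to C7.

Each reaction energy is taken between the separate, relaxed molecules of the two sides; one set of geometries, optimised at B3LYP-D3(BJ)/def2-SVP, serves both levels; electronic energies in the gas phase are used throughout. For this step the calculation gives a reaction energy of -43.3 kcal/mol at B3LYP-D3(BJ)/def2-SVP and of -36.4 kcal/mol at B3LYP-D3(BJ)/def2-TZVP, a shift of +6.9 kcal/mol. For this class (69 counted steps), the shift has its median at +5.1 kcal/mol; +3.6 kcal/mol to +6.6 kcal/mol holds eight of ten; this step, one of those counted, lies over that span. For a further step in this class, add 5.1 kcal/mol to its reaction energy at B3LYP-D3(BJ)/def2-SVP to estimate the one at B3LYP-D3(BJ)/def2-TZVP, with a margin of 1.5 kcal/mol, as far as that span reaches from the median; the margin is on the shift between the two levels alone, not on how accurate either level is. Worked on this step, -43.3 kcal/mol plus 5.1 kcal/mol makes -38.2 kcal/mol; the calculation at B3LYP-D3(BJ)/def2-TZVP has -36.4 kcal/mol, a gap of 1.8 kcal/mol, outside the margin. B3LYP-D3(BJ)/def2-TZVP puts this step's reaction energy too high: on the same geometries ωB97M-V/def2-TZVP gives -47.6 kcal/mol.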